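`COC(=O)[N-:2]/[N+:5](C)=[N:3]/C.COC[C:1]#[CH:7]`

A methoxycarbonyl group sits on N2, methyl groups sit on N5 and N3, a methoxymethyl group sits on C1, and a hydrogen sits on C7 in `COC(=O)[N-:2]/[N+:5](C)=[N:3]/C.COC[C:1]#[CH:7]>>COC[C:1]1=[CH:7][N:3](C)[N:5](C)[N:2]1C(=O)OC`. The step drawn here, read from left to right, is a 1,3-dipolar cycloaddition of an azimine to an alkyne. The azimine `C/[N:3]=[N+:5](\C)[N-:2]C(=O)OC` is an open chain of three nitrogen atoms with N5 at its centre. As drawn, N5 carries a formal positive charge and N2 a formal negative charge, and a double bond joins N3 to N5. The alkyne `[CH:7]#[C:1]COC` has its triple bond at the end of the chain, with C7 as the terminal carbon. Two bonds form: N3-C7 joins the methyl-bearing end of the azimine to that terminal carbon, and N2-C1 joins the end bearing the methoxycarbonyl group to the substituted carbon. N3-N5 drops to a single bond, and C7-C1 drops to a double bond. At the saddle point the reacting atoms form a ring of five atoms. The product `COCC1=CN(C)N(C)N1C(=O)OC` carries no formal charges as drawn. Every structure stays as optimised in the gas phase; a solvent model changes the energy alone; the level is B3LYP-D3(BJ)/def2-SVP throughout, and the kind of energy is electronic; a barrier is counted from the separated molecules. This step has a barrier of 3.3 kcal/mol in the gas phase and one of 7.1 kcal/mol in a conductor-like polarizable continuum model of acetonitrile: the change of medium shifts the barrier by +3.8 kcal/mol. Among the steps counted for the class, 406 in all, the median of the shifts is +3.6 kcal/mol, and +1.4 kcal/mol to +5.9 kcal/mol is the span of eight in ten; this step is one of the counted; it lies within that span. As for a further step of this class, its barrier in the gas phase plus 3.6 kcal/mol stands for the one in the conductor-like model of acetonitrile, the margin being 2.3 kcal/mol (so far does the span reach from its median); what the margin covers is the shift's spread among the counted steps, not a model's error; more than half of the median shift is margin here (2.3 kcal/mol of 3.6 kcal/mol): the direction carries to a further step, the size much less so. With this step's own numbers the rule reads 3.3 kcal/mol plus 3.6 kcal/mol, or 6.9 kcal/mol, while the conductor-like model of acetonitrile gives 7.1 kcal/mol; the gap, 0.2 kcal/mol, lies inside the margin; with nothing added the gap would be 3.8 kcal/mol.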